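In the fluoro member, drawn as `F/[CH:6]=[CH:3]/[CH:2]=[CH2:1].Fc1cccc([CH:7]=[O:5])c1>>Fc1cccc([C@@H:7]2[C@@H:6](F)[CH:3]=[CH:2][CH2:1][O:5]2)c1`, a fluorine atom sits on C6, a terminal carbon of the diene, and the aryl ring with its meta fluorine sits on C7, the carbonyl carbon. At the other terminus, C1 is an unsubstituted methylene end, and its partner is the carbonyl oxygen O5. The other three members keep this aldehyde, `[O:5]=[CH:7]c1cccc(F)c1`, and the same four diene carbons, and they vary only the group on C6: `[CH2:1]=[CH:2]/[CH:3]=[CH:6]/C(C)=O` carries the acetyl group, `[CH2:1]=[CH:2]/[CH:3]=[CH:6]/SC` the methylthio group and `[CH2:1]=[CH:2]/[CH:3]=[CH:6]/C` the methyl group. As drawn, the group is attached to C6 through carbon in the acetyl and methyl members, through sulfur in the methylthio member and through fluorine itself in the fluoro member. The acetyl group alone brings a carbonyl of its own. In all four members two bonds form, C6-C7 and C1-O5, and the reacting atoms make a ring of six atoms at the transition state. C7-O5 drops to a single bond, C6-C3 and C2-C1 drop to single bonds, and C3-C2 rises to a double bond. Each product is a ring of six atoms as drawn, made up of C1, C2, C3, C6, C7 and O5, and in each one the varied group stands on the ring carbon next to the aryl-bearing C7.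

From the structures alone, one would expect the aldehyde to be the electron-poor component, with density running from the diene to the carbonyl. The forecaster reasoned that the group on C6 would act by raising or lowering the filled diene orbitals. The forecaster expected the methylthio group to lift those orbitals most and to pull the barrier down most. The methyl group was thought to be a mild donor and should give the next barrier up. The forecaster reasoned that fluorine would donate weakly and withdraw strongly, and it expected that member to sit above the methyl member. The forecaster argued that the acetyl group would withdraw density from the diene, would need its s-cis arrangement and would place a ketone beside the new bond. It expected the acetyl member to have the highest barrier.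

The level is ωB97M-V/def2-TZVP//B3LYP-D3(BJ)/def2-SVP in the gas phase, the energies are given in electronic energy and a barrier is counted from the separated molecules, unless something else is named. Each member's transition state is the exo one; the endo paths are not compared here. The blind forecast that the barriers would rise in the order the methylthio member, the methyl member, the fluoro member and the acetyl member does not hold: in rising order of the barrier in electronic energy above the separated molecules at ωB97M-V/def2-TZVP//B3LYP-D3(BJ)/def2-SVP in the gas phase: the acetyl member, 24.1 kcal/mol; the methylthio member, 25.9 kcal/mol; the fluoro member, 27.4 kcal/mol, and the methyl member, 27.6 kcal/mol, about the same. The series covers a range of 3.5 kcal/mol between the lowest and the highest value of the barrier in electronic energy above the separated molecules at ωB97M-V/def2-TZVP//B3LYP-D3(BJ)/def2-SVP in the gas phase in the series.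

Now the reaction energies. The calculation gives a reaction energy of -25.0 kcal/mol in electronic energy between the separate, relaxed molecules of the two sides at ωB97M-V/def2-TZVP//B3LYP-D3(BJ)/def2-SVP in the gas phase for the fluoro member. Next stands a reaction energy of -21.9 kcal/mol in electronic energy between the separate, relaxed molecules of the two sides at ωB97M-V/def2-TZVP//B3LYP-D3(BJ)/def2-SVP in the gas phase for the acetyl member. Then comes a reaction energy of -22.7 kcal/mol in electronic energy between the separate, relaxed molecules of the two sides at ωB97M-V/def2-TZVP//B3LYP-D3(BJ)/def2-SVP in the gas phase for the methylthio member. Beside these stands a reaction energy of -23.5 kcal/mol in electronic energy between the separate, relaxed molecules of the two sides at ωB97M-V/def2-TZVP//B3LYP-D3(BJ)/def2-SVP in the gas phase for the methyl member. Does the reaction energy go along with the barrier here?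

Among the four members, in every pair that differs in both, the lower barrier in electronic energy above the separated molecules at ωB97M-V/def2-TZVP//B3LYP-D3(BJ)/def2-SVP in the gas phase goes with the higher reaction energy between the separate, relaxed molecules of the two sides; in two further pairs the barrier differs though the reaction energy does not.

The geometry of the saddle point is the next quantity to read. In rising order of the length of C1-O5 at the transition state: the methylthio member, 1.83 Å, and the acetyl member, 1.84 Å, about the same; the methyl member, 1.89 Å, and the fluoro member, 1.92 Å, about the same. And the C1-O5 distance at the transition state, does it go along with the barrier?

Among the four members, in every pair that differs in both, the lower barrier in electronic energy above the separated molecules at ωB97M-V/def2-TZVP//B3LYP-D3(BJ)/def2-SVP in the gas phase goes with the shorter C1-O5 distance at the transition state; in one further pair the barrier differs though that distance does not.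

The other new bond comes next. The optimised structures have C6-C7 measuring 2.14 Å at the transition state of the fluoro member and C6-C7 measuring 2.24 Å at the transition state of the acetyl member. Beside them stand C6-C7 measuring 2.23 Å at the transition state of the methylthio member and C6-C7 measuring 2.17 Å at the transition state of the methyl member. And the C6-C7 distance at the transition state, does it go along with the barrier?

Among the four members, in every pair that differs in both, the lower barrier in electronic energy above the separated molecules at ωB97M-V/def2-TZVP//B3LYP-D3(BJ)/def2-SVP in the gas phase goes with the longer C6-C7 distance at the transition state; in one further pair the barrier differs though that distance does not.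

The remaining quantity concerns the bonds themselves. Here bond orders are Wiberg bond orders in the IAO basis, at B3LYP-D3(BJ)/def2-SVP. How far have the two new bonds come at the saddle point? C6-C7 has covered 42% of the way to its product bond order at the transition state of the fluoro member, while C1-O5 has covered 45% of the way to its product bond order. C1-O5 and C6-C7 are about equally far along at the transition state of the fluoro member. C6-C7 has covered 36% of the way to its product bond order at the transition state of the acetyl member, while C1-O5 has covered 50% of the way to its product bond order. C6-C7 has covered 38% of the way to its product bond order at the transition state of the methylthio member, while C1-O5 has covered 51% of the way to its product bond order. C6-C7 has covered 42% of the way to its product bond order at the transition state of the methyl member, while C1-O5 has covered 46% of the way to its product bond order. C1-O5 and C6-C7 are about equally far along at the transition state of the methyl member. Over the whole series, the transition state is central in all four members.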